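Exam question: which bonds change in `O=[C:8]1[O:11][C@H:2]2[CH:1]=[CH:6][C@:7]1(Cl)[CH:3]=[C:10]2c1ccc(C(F)(F)F)cc1>>O=[C:8]=[O:11].FC(F)(F)c1ccc(-[c:10]2[cH:2][cH:1][cH:6][c:7](Cl)[cH:3]2)cc1`, and what does the calculation give for this step and for a further step of its class?

As drawn, from left to right, this step is a retro-Diels-Alder loss of carbon dioxide from the bicyclic adduct of a 2-pyrone and an alkyne.

Two bonds have to be broken, C7-C8 and C2-O11, and no bond has to be made between atoms that were apart. The reactant is a bicycle with the bridgeheads C2 and C7, linked by three bridges of two atoms each. Two of these bridges are the carbon-carbon double bonds C6-C1 and C3-C10. The remaining bridge is a lactone unit: C8 carries a doubly bonded oxygen and has single bonds to O11 and C7, and O11 is joined to C2. Bridgehead C2 carries a hydrogen and bridgehead C7 carries chlorine. C10 carries a phenyl ring with a trifluoromethyl group para to its link. The product side holds two molecules. One is carbon dioxide, made of C8, its carbonyl oxygen and O11, and in it O11-C8 rises to a double bond. The other is a biaryl. Its chlorinated ring is the six-membered carbocycle of the reactant, now a benzene ring: C7-C6, C7-C3, C1-C2 and C2-C10, drawn single in the reactant, and C6-C1 and C3-C10, drawn double there, are ring bonds of this benzene. C3 stands between C7, with its chlorine, and C10, with its trifluoromethylphenyl group, which places these two substituents meta to each other.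

Each reaction energy is taken between the separate, relaxed molecules of the two sides; one set of geometries, optimised at B3LYP-D3(BJ)/def2-SVP, serves both levels; electronic energies in the gas phase are used throughout.

At B3LYP/def2-SVP this step's reaction energy is -57.7 kcal/mol; at B3LYP-D3(BJ)/def2-SVP it is -51.7 kcal/mol: a shift of +6.0 kcal/mol.

Over 367 counted steps of this class, the median shift is +5.7 kcal/mol and eight of ten fall between +5.4 kcal/mol and +6.4 kcal/mol; this step is among those counted and lies inside that span.

With a further step of this class in hand, add 5.7 kcal/mol to its reaction energy at B3LYP/def2-SVP to estimate the one at B3LYP-D3(BJ)/def2-SVP, with a margin of 0.7 kcal/mol, that span's farthest reach from its median; the margin tells how well the one level can stand in for the other in this class, not how accurate either is.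

Worked on this step, -57.7 kcal/mol plus 5.7 kcal/mol makes -52.0 kcal/mol; at B3LYP-D3(BJ)/def2-SVP the calculation gives -51.7 kcal/mol; 0.3 kcal/mol apart, inside the margin.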